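`C[C:4](=[CH2:5])[N-:6][N+:9]#[C:1]C>>C[C:4]1=[N:6][N:9]=[C:1](C)[CH2:5]1`

`COC(=O)c1ccc([C:4](=[CH2:5])[N-:6][N+:9]#[C:1]C)cc1>>COC(=O)c1ccc([C:4]2=[N:6][N:9]=[C:1](C)[CH2:5]2)cc1`

Taken from left to right as drawn, each of the two reactions is a 1,5-electrocyclisation of an N-vinyl nitrile imine.

Both reactions share one reacting chain, C5, C4, N6, N9, C1, and both carry a methyl group on C1. On each left-hand side this chain is open: the methylene carbon C5 is double-bonded to C4, C4 is singly bonded to N6, which bears a negative formal charge, N6 is bonded to N9, which bears a positive formal charge, and N9 is triple-bonded to C1. Each right-hand side is a neutral five-membered ring. Its atoms run C4, N6, N9, C1, C5 and back to C4. The new bond is C1-C5, a single bond that closes the ring. N6-C4 rises to a double bond. C4-C5 drops to a single bond. The triple bond C1-N9 is gone, and a double bond joins these two atoms on the right-hand side. The formal charges on N6 and N9 are gone as well. The group that is changed stands on C4, an atom whose bonds change. In the methyl member, C4 bears a methyl group on both sides. In the 4-(methoxycarbonyl)phenyl member, C4 bears on both sides a benzene ring, attached directly through one ring carbon. The ester group of that member stands further off, on the ring carbon para to this attachment.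

Only the kind of energy changes; level and medium stay B3LYP-D3(BJ)/def2-SVP and the gas phase; a reaction energy is, for both members, the difference between the reactant and the product, each at its lowest located minimum, left-hand side subtracted from right-hand side; structures are not part of the comparison: reactants and products are those of B3LYP-D3(BJ)/def2-SVP, and so are the harmonic frequencies; lower means more negative or less positive, and a lower member is named only where the two differ by more than 1.0 kcal/mol; each free energy is that of ideal gases at 1 atm and 298.15 K. In electronic energy the reaction energy of the methyl member is -39.9 kcal/mol and that of the 4-(methoxycarbonyl)phenyl member -41.3 kcal/mol; the two differ by 1.4 kcal/mol, with the 4-(methoxycarbonyl)phenyl member the lower. The reaction energies in free energy are -36.4 kcal/mol (the methyl member) and -37.6 kcal/mol (the 4-(methoxycarbonyl)phenyl member): the 4-(methoxycarbonyl)phenyl member is lower in reaction energy by 1.2 kcal/mol. The difference, the 4-(methoxycarbonyl)phenyl member's reaction energy less the methyl member's, is what a formal exchange would cost or give: the 4-(methoxycarbonyl)phenyl member's reaction forwards together with the methyl member's backwards. From electronic energy to free energy, +3.5 kcal/mol is the shift of the methyl member's reaction energy and +3.7 kcal/mol that of the 4-(methoxycarbonyl)phenyl member's; the difference reads -1.4 kcal/mol in electronic energy and -1.2 kcal/mol in free energy and so changes by 0.2 kcal/mol. In this class, where 86 pairs of 59 reactions are counted, the median shift of a reaction energy is 3.6 kcal/mol in size, the median change of a difference 0.3 kcal/mol; eight in ten differences change by 0.7 kcal/mol or less; for the 54 pairs that can be ranked in electronic energy, the ranking in free energy is the same in 49, reversed in none and too close to call in 5; this pair is one of the pairs counted for the class. On a further pair from this class, estimate the difference in free energy by the one in electronic energy; eight times out of ten the two lie within 0.7 kcal/mol; the ranking is kept in 49 of 54 ranked pairs; a difference changes by 0.3 kcal/mol in the median, a reaction energy on its own shifts by 3.6 kcal/mol: at least twice as much; the accuracy of the harmonic treatment is not what these counts test. Carried over unchanged, this pair's difference would be off by 0.2 kcal/mol, within the 0.7 kcal/mol allowed; in electronic energy as in free energy, the lower reaction energy belongs to the 4-(methoxycarbonyl)phenyl member.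

How often such an estimate holds was counted on some computed cases of the class; for further cases it may hold less often.

With the geometries unchanged, a better level, ωB97M-V/def2-TZVP, gives electronic reaction energies of -50.8 kcal/mol for the methyl member and -51.7 kcal/mol for the 4-(methoxycarbonyl)phenyl member.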